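On seeing the six-membered unsaturated lactam `O=C1CC=CCN1` set beside `O=C1C[C@@H]1[C@@H]1CN1`, the forecaster thought that the structures argued against an easy step. The labelled reaction is `O=[C:4]1C[CH:6]=[CH:2]C[NH:8]1>>O=[C:4]1C[C@@H:6]1[C@@H:2]1C[NH:8]1`. Read off the drawing, three bonds are exchanged. The ring bond C4-N8 between the carbonyl carbon and the nitrogen breaks. C4-C6 forms and closes a three-membered ring that holds the carbonyl group. C2-N8 forms and closes a three-membered ring that holds the nitrogen. The double bond C6-C2 of the reactant drops to a single bond and becomes the link between the two small rings. The four reacting atoms C4, C6, C2 and N8 make up a ring of four atoms at the transition state, and no further reagent takes part.

The forecaster reasoned that the amide bond is strengthened by delocalization of the nitrogen lone pair into the carbonyl group. It reasoned that cleaving this bond should cost more than cleaving an ordinary single bond. The forecaster argued that the product would carry two small rings of high energy and would have lost both the amide stabilization and the alkene. The forecaster concluded that the step should be strongly uphill and that the transition state should therefore be late. At such a transition state the forming C2-N8 bond was expected to be fairly short already, while the breaking C4-N8 bond was expected to be stretched long. The forecaster held that a migration across an alkene through a small cyclic array would be electronically disfavoured, and it reasoned that this should push the barrier up further. A very large barrier was therefore expected.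

The geometry comes next. The calculation starts from a C4-N8 distance of 1.37 Å at the reactant end of the path. At the saddle point the calculation gives lengths of 1.98 Å for C4-C6 and 1.49 Å for C2-N8 and 1.80 Å for C4-N8 at the transition state. For reference, the calculation gives the finished rings a C4-C6 distance of 1.48 Å at the product end of the path and a C2-N8 distance of 1.46 Å. How far has each bond changed at the saddle point? For this question, by bond order is meant the Wiberg bond order in the IAO basis, by charge the IAO charge, at B3LYP-D3(BJ)/def2-SVP. By that count, C2-N8 stands at 88% of its change in bond order at the transition state, and C4-N8 stands at 57% of its change in bond order. For the carbon-carbon closure, C4-C6 stands at 45% of its change in bond order. The former double bond appears in the calculation as C6-C2 with a bond order of 1.07. As for the sequence, along the path C2-N8 changes before C4-C6, and along the path the bonds change in one stage. The charges locate the electrons at this point: the calculation gives -0.14 e on C6 at the reactant end of the path and -0.40 e on C6 at the transition state.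

The energies remain. As a convention, what follows is electronic energy at M06-2X/def2-TZVP on geometries from B3LYP-D3(BJ)/def2-SVP in the gas phase wherever nothing else is named, with each barrier counted from the minimum at the reactant end of the path. The calculation gives a reaction energy of 62.6 kcal/mol in electronic energy between the minima at the two ends of the path at M06-2X/def2-TZVP//B3LYP-D3(BJ)/def2-SVP in the gas phase. For the climb to the saddle point the calculation gives a barrier of 103.7 kcal/mol in electronic energy above the minimum at the reactant end of the path at M06-2X/def2-TZVP//B3LYP-D3(BJ)/def2-SVP in the gas phase.

The guesses can now be taken one by one. On the height of the climb, the blind forecast of 68.0 kcal/mol for the barrier in electronic energy above the minimum at the reactant end of the path at M06-2X/def2-TZVP//B3LYP-D3(BJ)/def2-SVP in the gas phase came out 35.7 kcal/mol too low. On the nitrogen's new bond, the blind forecast of 1.85 Å for C2-N8 at the transition state came out 0.36 Å too long. On the amide bond, the forecast of 2.05 Å for C4-N8 came out 0.25 Å too long. On the position of the saddle point along the path, the blind forecast that the transition state would be late holds: the transition state is late.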